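`C[Si](C)(C)[C@H:9]1[C:6](=O)[CH:3]=[C:7]1Br>>C[Si](C)(C)/[CH:9]=[C:7](\Br)[CH:3]=[C:6]=O`

`C[Si](C)(C)[C@@H:9]1[C:6](=O)[CH:3]=[C:7]1C(F)F>>C[Si](C)(C)/[CH:9]=[C:7](\C(F)F)[CH:3]=[C:6]=O`

Read from left to right, both reactions drawn here are of one class: each is an electrocyclic ring opening of a cyclobutenone to a vinylketene.

Both reactions start from the same four-membered ring, and the same things happen to it. The ring is made of C9, C6, C3 and C7. C6 is the ketone carbon with its oxygen doubly bonded, C3 carries one hydrogen and is double-bonded to C7, and C9 carries one hydrogen and a trimethylsilyl group. In the bromo member and in the difluoromethyl member alike, one ring bond breaks, C6-C9, and no new bond forms between atoms that were apart. In the same step C6-C3 rises to a double bond, C7-C9 rises to a double bond, and C3-C7 drops to a single bond. The one group that is changed stands on C7: a bromine atom in the bromo member, a difluoromethyl group in the difluoromethyl member. C7 is not an end of the bond that breaks; it is next to C9, which is, and it is the atom shared by C3-C7 and C7-C9. The group stays on C7. Each product is an open chain: C9 keeps the silyl group and is double-bonded to C7, C7 is bonded to C3, and C3 is double-bonded to C6, which keeps its oxygen as the ketene end.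

No lower barrier is named where the two lie within 1.0 kcal/mol; each structure is optimised at B3LYP-D3(BJ)/def2-SVP, and the harmonic frequencies are computed on it at the same level; the level B3LYP-D3(BJ)/def2-SVP and the gas phase hold for every barrier here; either member's barrier starts from the reactant at its lowest located minimum; to get the zero-point-corrected energy, the harmonic vibrations' zero-point energy is added to the electronic energy.

The barriers in electronic energy are 22.5 kcal/mol for the bromo member and 26.1 kcal/mol for the difluoromethyl member, a gap of 3.6 kcal/mol with the bromo member as the lower.

The bromo member comes to a barrier of 20.9 kcal/mol in the zero-point-corrected energy, the difluoromethyl member to one of 24.4 kcal/mol; the bromo member's is the lower by 3.5 kcal/mol.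

From electronic energy to the zero-point-corrected energy the bromo member's barrier moves by -1.6 kcal/mol and the difluoromethyl member's by -1.7 kcal/mol: the gap (the difluoromethyl member's barrier less the bromo member's) goes from +3.6 kcal/mol to +3.5 kcal/mol and so moves by 0.1 kcal/mol.

Taking the counted pairs of the class together, 350 pairs of 307 reactions, 1.7 kcal/mol is the median size of a barrier's move and 0.1 kcal/mol that of a gap's; eight of ten gaps move by 0.2 kcal/mol or less; of the 237 pairs whose gap is called in electronic energy, the order is kept in the zero-point-corrected energy by 230, turned round by none and too close to call for 7; this pair is among those counted.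

Should a further pair of this class come up, the gap in electronic energy carries over to the zero-point-corrected energy as it is, within 0.2 kcal/mol in eight cases of ten; a barrier by itself moves by 1.7 kcal/mol in the median, at least twice as far as a gap (0.1 kcal/mol); how true the harmonic treatment is lies outside these numbers.

This pair's gap moves by 0.1 kcal/mol, within the 0.2 kcal/mol that eight of ten keep; and the order stands: the lower barrier is the bromo member's in electronic energy and in the zero-point-corrected energy.

How often such an estimate holds was counted on some computed cases of the class; for further cases it may hold less often.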